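`COC(=O)[C:5](C#N)=[N+:7]=[N-:1].C1CC[C:2](=[S:8])C1`

On the diazo carbon C5 of the one molecule sit two groups, a methyl ester and a cyano group, and C5 carries no hydrogen. Its third neighbour is N7, which bears a formal positive charge and is joined in turn to the terminal N1, which bears a formal negative charge. The other molecule is a cyclopentane ring with its carbon C2 doubly bonded to sulfur S8, and two ring methylene groups flank C2. The reaction as drawn is `COC(=O)[C:5](C#N)=[N+:7]=[N-:1].C1CC[C:2](=[S:8])C1>>COC(=O)[C@:5]1(C#N)[N:7]=[N:1][C:2]2(CCCC2)[S:8]1`. As drawn, from left to right, this step is a 1,3-dipolar cycloaddition of a diazo compound to a thiocarbonyl group.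

Two bonds form, C5-S8 and N1-C2. Each joins one end of the chain C5, N7, N1 to one end of the thiocarbonyl group: the carbon end of the chain meets sulfur, and the nitrogen end meets carbon. C5-N7 drops to a single bond, and S8-C2 drops to a single bond. The formal charges on N7 and N1 are gone in the product, which holds a new five-membered ring of C5, N7, N1, C2 and S8. C5 now bears four different substituents, the ester, the cyano group, N7 and S8, and is drawn with one defined configuration. C2 has become a spiro centre, shared by the new ring and the cyclopentane ring, with single bonds to N1 and S8 in place of the double bond to sulfur.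

Electronic energies in the gas phase, barriers from the separated molecules; both levels on geometries from B3LYP-D3(BJ)/def2-SVP. At B3LYP-D3(BJ)/def2-SVP this step's barrier is 9.7 kcal/mol, at B3LYP-D3(BJ)/def2-TZVP 13.8 kcal/mol: a move by +4.1 kcal/mol. Its class, 41 steps computed alike, has a median of +3.2 kcal/mol for that change, with eight of ten from +2.3 kcal/mol to +4.1 kcal/mol: this step lies at the upper edge of that span. For a next step computed alike expect the barrier at B3LYP-D3(BJ)/def2-TZVP within 0.9 kcal/mol of its barrier at B3LYP-D3(BJ)/def2-SVP plus the class's median: it held in eight of ten or more of these steps. This step itself: 9.7 kcal/mol at B3LYP-D3(BJ)/def2-SVP against 13.8 kcal/mol at B3LYP-D3(BJ)/def2-TZVP, 4.1 kcal/mol apart; with the median added 12.9 kcal/mol, 0.9 kcal/mol apart: within the allowance. This step is one of the 41 steps counted.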